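The bonds to make and break come straight off the drawing, `CO/[CH:5]=[CH:9]/[CH2:2][SiH2:6]C>>CO[C@H:5]([CH:9]=[CH2:2])[SiH2:6]C`: Si6-C5 forms and Si6-C2 breaks. The step drawn here, read from left to right, is a 1,3-silyl shift of an allylsilane. In the same step C9-C5 drops to a single bond and C2-C9 rises to a double bond.

Now read the reactant as someone planning to use it. Silicon is attached to the methylene carbon C2 and carries a methyl group and two hydrogens, while C5, at the other end of the allyl unit, holds the methoxy group. In the product C5 holds both the methoxy group and silicon, and C9 and C2 make up a vinyl group. C5 therefore bears four different groups, and the product is drawn as one mirror-image form.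

Two questions come up for anyone planning around this shift. How high is the saddle point between these two structures? And how far does that number differ from one level of theory to another?

The saddle point and the minima on both sides were optimised at B3LYP-D3(BJ)/def2-SVP, and every other level here is a single point on those geometries. For what comes next, barriers are counted from the reactant at its lowest located minimum; unless something else is named they are given in electronic energy, in the gas phase, at B3LYP-D3(BJ)/def2-SVP.

Begin with what each change of level does. The opening change touches the basis set alone: in electronic energy in the gas phase, the change from B3LYP-D3(BJ)/def2-SVP to B3LYP-D3(BJ)/6-31G(d)//B3LYP-D3(BJ)/def2-SVP moves the barrier, counted from the reactant at its lowest located minimum, by 0.1 kcal/mol, which counts as about the same. The next one swaps the density functional and keeps the basis set: in electronic energy in the gas phase, the change from B3LYP-D3(BJ)/def2-SVP to ωB97X-D/def2-SVP//B3LYP-D3(BJ)/def2-SVP raises the barrier, counted from the reactant at its lowest located minimum, by 1.4 kcal/mol.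

Two further levels change functional and basis set at once. For the first of them, in electronic energy in the gas phase, the change from B3LYP-D3(BJ)/def2-SVP to ωB97X-D/6-311+G(d,p)//B3LYP-D3(BJ)/def2-SVP moves the barrier, counted from the reactant at its lowest located minimum, by 0.9 kcal/mol, which counts as about the same. For the second, in electronic energy in the gas phase, the change from B3LYP-D3(BJ)/def2-SVP to ωB97X-D/def2-TZVP//B3LYP-D3(BJ)/def2-SVP lowers the barrier, counted from the reactant at its lowest located minimum, by 1.1 kcal/mol.

Now the heights themselves, in that same order. The geometry's own level comes to a barrier of 58.5 kcal/mol in electronic energy above the reactant at its lowest located minimum at B3LYP-D3(BJ)/def2-SVP in the gas phase. With the basis set swapped, the calculation returns a barrier of 58.4 kcal/mol in electronic energy above the reactant at its lowest located minimum at B3LYP-D3(BJ)/6-31G(d)//B3LYP-D3(BJ)/def2-SVP in the gas phase. With the functional swapped, the saddle point stands at a barrier of 59.9 kcal/mol in electronic energy above the reactant at its lowest located minimum at ωB97X-D/def2-SVP//B3LYP-D3(BJ)/def2-SVP in the gas phase. The first level that changes both carries a barrier of 59.4 kcal/mol in electronic energy above the reactant at its lowest located minimum at ωB97X-D/6-311+G(d,p)//B3LYP-D3(BJ)/def2-SVP in the gas phase. The second carries a barrier of 57.4 kcal/mol in electronic energy above the reactant at its lowest located minimum at ωB97X-D/def2-TZVP//B3LYP-D3(BJ)/def2-SVP in the gas phase.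

The two ends of the step have their own number at each level. The geometry's own level returns an 8.8 kcal/mol reaction energy in electronic energy between the reactant and the product, each at its lowest located minimum at B3LYP-D3(BJ)/def2-SVP in the gas phase. With the basis set swapped, the calculation has an 8.1 kcal/mol reaction energy in electronic energy between the reactant and the product, each at its lowest located minimum at B3LYP-D3(BJ)/6-31G(d)//B3LYP-D3(BJ)/def2-SVP in the gas phase. With the functional swapped, the two ends stand apart by a 9.5 kcal/mol reaction energy in electronic energy between the reactant and the product, each at its lowest located minimum at ωB97X-D/def2-SVP//B3LYP-D3(BJ)/def2-SVP in the gas phase. The first level that changes both carries an 8.4 kcal/mol reaction energy in electronic energy between the reactant and the product, each at its lowest located minimum at ωB97X-D/6-311+G(d,p)//B3LYP-D3(BJ)/def2-SVP in the gas phase. The second carries a 9.1 kcal/mol reaction energy in electronic energy between the reactant and the product, each at its lowest located minimum at ωB97X-D/def2-TZVP//B3LYP-D3(BJ)/def2-SVP in the gas phase.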